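`CC[C:5]#[N+:3][O-:1].COC[C:6]#[N:7]`

Today we look at one position, the group on C5, and at the four groups tried there: ethyl, bromo, cyano and isopropyl. Here is the ethyl member as drawn: `CC[C:5]#[N+:3][O-:1].COC[C:6]#[N:7]>>CC[c:5]1[n:3][o:1][c:6](COC)[n:7]1`. Take a moment with it. What do you see on the left? Two molecules, the nitrile oxide `CC[C:5]#[N+:3][O-:1]` and the nitrile `COC[C:6]#[N:7]`. In the nitrile oxide, C5 is triple-bonded to N3, which carries the positive charge, and N3 is joined to O1, which carries the negative one. In the nitrile, C6 is triple-bonded to N7, and C6 also carries the methoxymethyl group.

Which bonds must form? Two of them, C5-N7 and O1-C6. Now read the product on the right: the ring runs from O1 to N3, on to C5, on to N7, on to C6 and back to O1. The methoxymethyl group stays on C6, and the ethyl group stays on C5. C5-N3 and N7-C6, drawn triple on the left, stand as ring bonds on the right, and N3-O1 stands in the ring as well. All four members share this partner, these two new bonds and this ring, and at the transition state the reacting atoms form a ring of five atoms.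

What differs, then? The other three nitrile oxides are `[O-:1][N+:3]#[C:5]Br`, `N#C[C:5]#[N+:3][O-:1]` and `CC(C)[C:5]#[N+:3][O-:1]`. Each group stands directly on C5, one of the atoms that takes a new bond. How do the members sort as drawn? In the ethyl, isopropyl and cyano members, a carbon atom is joined to C5; in the bromo member, a bromine atom is. Among the three carbon groups, ethyl and isopropyl are saturated chains, the isopropyl group branching at the atom on C5, and the cyano group ends in a carbon-nitrogen triple bond.

Three questions now stand open. How high is the barrier in each member? Which other quantities change from member to member along with it? And how far have the new bonds come at the transition state?

One word on the energies: here the level is ωB97M-V/def2-TZVP//B3LYP-D3(BJ)/def2-SVP in the gas phase, energies are told in electronic energy and a barrier is measured from the separated molecules, save where something else is named. Take the cyano and isopropyl members side by side. The barrier in electronic energy above the separated molecules at ωB97M-V/def2-TZVP//B3LYP-D3(BJ)/def2-SVP in the gas phase for the cyano member, 13.6 kcal/mol, is higher than that for the isopropyl member, 9.9 kcal/mol. Now set the ethyl and bromo members beside each other: the barrier in electronic energy above the separated molecules at ωB97M-V/def2-TZVP//B3LYP-D3(BJ)/def2-SVP in the gas phase for the ethyl member, 11.0 kcal/mol, and that for the bromo member, 10.5 kcal/mol, are about the same. Across the four, you get a range of 3.7 kcal/mol between the lowest and the highest value of the barrier in electronic energy above the separated molecules at ωB97M-V/def2-TZVP//B3LYP-D3(BJ)/def2-SVP in the gas phase in the series. Beside it stands a range of 4.7 kcal/mol between the lowest and the highest value of the barrier in electronic energy above the separated molecules at B3LYP-D3(BJ)/def2-SVP in the gas phase in the series.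

Now one quantity at a time. Does the reaction energy change along with the barrier? In rising order of the reaction energy in electronic energy between the separate, relaxed molecules of the two sides at ωB97M-V/def2-TZVP//B3LYP-D3(BJ)/def2-SVP in the gas phase: the bromo member, -64.9 kcal/mol; the isopropyl member, -59.9 kcal/mol, and the ethyl member, -59.6 kcal/mol, about the same; the cyano member, -58.5 kcal/mol.

Next, the transition state itself, and for that you need a definition: by bond order is meant the Wiberg bond order in the IAO basis, by charge the IAO charge, at B3LYP-D3(BJ)/def2-SVP. Where on the path does the saddle point stand? The transition state is early in all four members. How far have the two new bonds come? Start with the cyano member, where C5-N7 has covered 28% of the way to its product bond order at the transition state of the cyano member, and O1-C6 has covered 16% of the way to its product bond order. You read the bromo member the same way: C5-N7 has covered 24% of the way to its product bond order at the transition state of the bromo member, and O1-C6 has covered 18% of the way to its product bond order. For the ethyl member, C5-N7 has covered 26% of the way to its product bond order at the transition state of the ethyl member, and O1-C6 has covered 20% of the way to its product bond order. And for the isopropyl member, C5-N7 has covered 26% of the way to its product bond order at the transition state of the isopropyl member, and O1-C6 has covered 20% of the way to its product bond order.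

Now turn to the charges, atom by atom around the ring. Start at C5, the atom that carries the group we vary. What charge does it hold in each member? In rising order of the charge on C5 at the transition state: the bromo member, -0.04 e; the cyano member, 0.08 e; the ethyl member, 0.13 e, and the isopropyl member, 0.13 e, about the same. O1 is the atom of the nitrile oxide that bonds to C6. In rising order of the charge on O1 at the transition state: the ethyl member, -0.38 e, and the isopropyl member, -0.38 e, about the same; the bromo member, -0.35 e; the cyano member, -0.31 e.

Cross over to the nitrile, where N7 is the atom that bonds to C5. You find a charge of -0.27 e on N7 at the transition state of the ethyl member and a charge of -0.25 e on N7 at the transition state of the bromo member. The remaining two members show a charge of -0.22 e on N7 at the transition state of the cyano member and a charge of -0.28 e on N7 at the transition state of the isopropyl member. That leaves C6, the atom that bonds to O1. Here you read a charge of 0.14 e on C6 at the transition state of the ethyl member and a charge of 0.14 e on C6 at the transition state of the bromo member, and then a charge of 0.15 e on C6 at the transition state of the cyano member and a charge of 0.15 e on C6 at the transition state of the isopropyl member.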